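In `C[BH-:8](C)[O+:2]=[CH:5]Cc1ccc(C(F)(F)F)cc1>>C[B:8](C)[O:2][CH2:5]Cc1ccc(C(F)(F)F)cc1`, the bond H8-C5 forms, the bond B8-H8 breaks, and C5-O2 drops to a single bond. The reactant is the adduct of dimethylborane and an aldehyde, held together by the single bond between B8 and O2. B8 is the boron atom of the dimethylborane part: it bears two methyl groups and H8, and it carries a formal negative charge. O2 is the carbonyl oxygen of the aldehyde part: it carries a formal positive charge and is joined to C5 by a double bond. C5 is the formyl carbon, and besides O2 it bears one hydrogen and a methylene group. That methylene group links C5 to a benzene ring, and a trifluoromethyl group stands on the ring para to the methylene group. B8 and C5 are the two neighbours of O2, and the migrating H8 starts on the one and ends on the other. The product has no formal charge on any atom: C5 now bears two hydrogens, the former H8 among them, and B8 bears three groups, the two methyl groups and O2.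

A card (the numbers of one class's reactions, counted together) of this reaction's class rests on 44 reactions that we have computed ourselves; each is, as drawn, a hydride shift from boron to carbon in the Lewis adduct of a borane and a carbonyl compound; without exception they start from the adduct of an aldehyde whose formyl group stands on a CH2 group, and borane or dimethylborane, and have their barrier counted from that adduct, not from the free reactants. All energies here are electronic, at ωB97M-V/def2-TZVP//B3LYP-D3(BJ)/def2-SVP in the gas phase, and a barrier is measured from the minimum at the reactant end of the path. From 9.7 kcal/mol to 14.0 kcal/mol run the middle eight tenths of the card's barriers; the median of all is 12.6 kcal/mol. Tried on its own members, each left out in turn, the median of the others misses the calculated barrier by 1.6 kcal/mol on the mean; 73% of these estimates lie within two kcal/mol. Estimated from the other members alone, this reaction's barrier is 12.6 kcal/mol. This reaction's calculated barrier is 9.7 kcal/mol. That lies at the lower edge of the span of the card's middle eight tenths, within 0.1 kcal/mol of that end. By 2.9 kcal/mol the estimate is too high: a miss larger than the card's mean error, 1.6 kcal/mol. At the saddle point, for H8-C5 eight of ten of the card's reactions have 1.92 Å to 2.12 Å, the card estimates 2.05 Å, and the calculation gives 1.91 Å; for B8-H8 eight of ten of the card's reactions have 1.24 Å to 1.26 Å, the card estimates 1.25 Å, and the calculation gives 1.25 Å.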